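The reaction as drawn, `[H]/N=[C:4](/NN)[C:3](=[O:5])[NH:6]C>>[O+:5]#[C-:3].[H]/N=[C:4](/NN)[NH:6]C`, starts from an amide carbon C3 joined directly to C4, an imine carbon that also bears a hydrazinyl group.

In this step a carbon-nitrogen bond forms, a carbon-carbon bond breaks, a carbon-nitrogen bond breaks and a carbon-oxygen double bond becomes a triple bond; the steps of its class, steps that start from one molecule, taken from a public data set and computed anew, all share this pattern of bonds between the same elements. For the class it counts which bonds change and which of them share an atom, nothing else in the molecule; no member has more than 10 non-hydrogen atoms.

What does the reactant hold at each reacting atom? C3 is the carbonyl carbon: it has a double bond to O5 and single bonds to C4 and N6. N6 bears one hydrogen and a methyl group. C4 has a double bond to the imine nitrogen, which bears one hydrogen, and a single bond to the hydrazinyl group.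

Which bonds change between these atoms? N6-C3 breaks and N6-C4 forms, and C3-C4 breaks in the same step. C3-O5 rises to a triple bond. At the saddle point three of the four labelled atoms form a ring, and the other labelled atom lies outside it.

What is new in the products? One product is carbon monoxide, `[C-:3]#[O+:5]`, in which C3 bears a formal negative charge, O5 a formal positive charge, and C3 has no bond to any other atom. In the other, `[H]/N=[C:4](\[NH:6]C)NN`, C4 bears three nitrogens: the imine nitrogen, the hydrazinyl nitrogen and N6 with its hydrogen and methyl group.

In this class one molecule passes through the saddle point; level, geometries and harmonic frequencies: B3LYP-D3(BJ)/def2-SVP, gas phase; both barriers count from the minimum at the reactant end of the path. No vibration is ever at rest; what all of them keep at absolute zero is the zero-point energy, and its change enters the barrier. -3.2 kcal/mol: that is the correction of this step, whose barrier is 84.9 kcal/mol in electronic energy and 81.7 kcal/mol with zero-point energy. -3.0 kcal/mol is the median correction over 61 of the class's steps, and -3.6 kcal/mol to -2.3 kcal/mol holds four in five of them; the step told here lies inside that range. With 3.0 kcal/mol taken off, the electronic barrier met the barrier with zero-point energy within 0.7 kcal/mol in at least four of five counted steps; the same serves for a further step of the class. Checked on this step itself: 81.9 kcal/mol from the rule, 81.7 kcal/mol from the calculation, a distance of 0.2 kcal/mol, inside the margin.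

How often such an estimate holds was counted on some computed cases of the class; for further cases it may hold less often.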